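Notes to self, reading the drawing: `c1(F)ccc(-c2ccc(c(N(C(=O)c3cccnc3)C[CH:3]=[CH2:7])[c:2]2)N)cc1>>c1(-c2[c:2]3[C@H:3]([CH2:7])CN(c3c(cc2)N)C(c2cnccc2)=O)ccc(F)cc1`. C2 is the ring carbon drawn as the radical centre. On one side of it, the neighbouring ring carbon carries the fluorophenyl group. On the other side, the neighbouring ring carbon carries the amide nitrogen, and the amino group sits one carbon beyond that. The amide nitrogen also bears the pyridine carbonyl group and the allyl group, whose methylene joins it to C3. C3 is double-bonded to the terminal C7. One bond forms, C3-C2, and C7-C3 falls to a single bond. In the product, C7 is a methylene end carrying the radical.

The drawing shows a closure of a five-membered ring by an aryl radical onto an allyl group.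

The forecaster reasoned that the aryl radical was very reactive and poorly stabilised. The forecaster argued that turning the alkene double bond into a new carbon-carbon single bond should be strongly exothermic, so the transition state should be early and the barrier held down. The short tether should raise the barrier somewhat. The forming bond should be long in an early transition state, and the tight tether should pull it in slightly.

Now the saddle point. The calculation gives C3-C2 at 2.28 Å in the transition state, with C7-C3 at 1.35 Å at the saddle. Beside these stand C7-C3 measuring 1.32 Å at the reactant end, C7-C3 measuring 1.48 Å at the product end and C3-C2 measuring 1.53 Å at the product end. On the forming bond, the blind guess of 2.27 Å for C3-C2 in the transition structure proved 0.01 Å too short.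

Energies next. Energies are gas-phase electronic energy, measured from the minimum at the start of the path. OrbMol v2 (a neural network potential) produced both energies and geometries. This step has a 3.5 kcal/mol barrier. The blind forecast of 5.5 kcal/mol for the barrier came out 2.0 kcal/mol too high. For the whole step, the calculation yields a -30.9 kcal/mol reaction energy, from one end of the path to the other. The path started from a single initial conformer. The potential was trained to match ωB97M-V with def2-TZVPD.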